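I start with what is drawn: `c1cc[n:2]cc1.C1CC[CH:1]([Cl:3])C1>>c1cc[n+:2]([CH:1]2CCCC2)cc1.[Cl-:3]`. C1 is a member of a five-membered carbon ring. It carries Cl3 and one hydrogen. A methylene group sits on each side of it. That makes C1 a secondary carbon. N2 is the one nitrogen of a six-membered ring. A ring carbon sits on each side of it. It carries no hydrogen and no charge as drawn. On the right of the arrow, N2 bears the five-membered ring and a formal positive charge. Cl3 stands alone as chloride. Two bonds change, no more. N2-C1 forms. C1-Cl3 breaks. The step drawn here, read from left to right, is a Menshutkin-type alkylation of an azine at nitrogen by an alkyl halide.

Next I set down what one would expect from the structures. The forecaster reasoned that both changes run through C1 and should be coupled. One would expect a single stage, with one transition state and no intermediate. The forecaster judged that a neutral nitrogen would be a moderate nucleophile. It thought that charge separation along the path would raise the barrier. Chloride should be an acceptable leaving group and no better. The forecaster argued that flattening a secondary carbon in a pinched five-membered ring would cost more still. The forecaster concluded that the barrier would be distinctly above that of a primary chloride with a strong anionic nucleophile. It reasoned that C1-Cl3 would have to stretch and polarize before much bonding would develop in N2-C1. The forecaster inferred that C1-Cl3 would change before N2-C1. It concluded that the transition state would be late.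

I now walk the path from the reactant end. Energies are given in electronic energy at B3LYP-D3(BJ)/ma-def2-SVP (with p functions on hydrogen) in a conductor-like polarizable continuum model of acetonitrile, unless something else is named, and a barrier is counted from the complex of the two partners; the geometries were optimised in that medium too. By bond order is meant the Wiberg bond order in the IAO basis, by charge the IAO charge.

Where does the transition state lie? The transition state lies at 40% of the stretch of the path in which the bonds change. I look at N2, C1 and Cl3 at that point. 40% into the stretch of the path in which the bonds change, the electronic energy at B3LYP-D3(BJ)/ma-def2-SVP (with p functions on hydrogen) in a conductor-like polarizable continuum model of acetonitrile stands at 16.2 kcal/mol above the complex of the two partners; N2-C1 is 2.41 Å long (bond order 0.20), C1-Cl3 is 2.52 Å long (0.36). The blind forecast that the transition state would be late does not hold: the two forming and breaking bonds have made 41% of their change in bond order at the transition state, on average: by that measure (under 40% early, over 60% late) it is central; where it lies on the way, in per cent of the stretch, is another measure.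

How high is the climb to this point? The climb comes out as a 23.6 kcal/mol barrier in electronic energy above the complex of the two partners at ωB97M-V/def2-TZVP//B3LYP-D3(BJ)/ma-def2-SVP (with p functions on hydrogen) in a conductor-like polarizable continuum model of acetonitrile. Beside it stands a 16.2 kcal/mol barrier in electronic energy above the complex of the two partners at B3LYP-D3(BJ)/ma-def2-SVP (with p functions on hydrogen) in a conductor-like polarizable continuum model of acetonitrile. The blind forecast of 28.0 kcal/mol for the barrier in electronic energy above the complex of the two partners at B3LYP-D3(BJ)/ma-def2-SVP (with p functions on hydrogen) in a conductor-like polarizable continuum model of acetonitrile was 11.8 kcal/mol too high.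

Now I ask about the shape of the profile. The blind forecast that the path would run in one stage holds: the path has a single stage.

Do N2-C1 and C1-Cl3 change together or one after the other? The forecast that C1-Cl3 would change before N2-C1 along the path holds: along the path N2-C1 lags behind C1-Cl3. In numbers, C1-Cl3 reaches half of its change at 33% of the stretch of the path in which the bonds change, and N2-C1 reaches half of its change at 63% of that stretch.

I move on past the transition state and look at N2-C1 and C1-Cl3 once more. 98% into the stretch of the path in which the bonds change, the electronic energy at B3LYP-D3(BJ)/ma-def2-SVP (with p functions on hydrogen) in a conductor-like polarizable continuum model of acetonitrile stands at 8.4 kcal/mol below the complex of the two partners; N2-C1 is 1.69 Å long (bond order 0.81), C1-Cl3 is 3.20 Å long (0.01). At 98% of that stretch the path is not yet at its end: the energy there lies 12.8 kcal/mol above the minimum at the product end of the path. The calculation gives a -21.2 kcal/mol reaction energy in electronic energy between the minima at the two ends of the path at B3LYP-D3(BJ)/ma-def2-SVP (with p functions on hydrogen) in a conductor-like polarizable continuum model of acetonitrile. B3LYP-D3(BJ)/ma-def2-SVP puts this step's reaction energy too low: on the same geometries ωB97M-V/def2-TZVP gives -13.6 kcal/mol.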